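`CC(C)(C)[N+:4]([B-:2](F)(F)[CH2:1][CH:5]=[CH2:7])=[CH2:8]>>CC(C)(C)[N:4]([B:2](F)F)[CH2:8][CH2:7][CH:5]=[CH2:1]`

`COC(=O)C[N+:4]([B-:2](F)(F)[CH2:1][CH:5]=[CH2:7])=[CH2:8]>>COC(=O)C[N:4]([B:2](F)F)[CH2:8][CH2:7][CH:5]=[CH2:1]`

As drawn, from left to right, either reaction is a transfer of the allyl group from boron to the imine carbon within the adduct of an allylborane with an imine, over a ring of six, giving an aminoborane.

The single change between the two structures lies on N4: the tert-butyl member carries a tert-butyl group there, and the (methoxycarbonyl)methyl member carries a (methoxycarbonyl)methyl group, a methylene joined to an ester group. The rest of the two drawings is the same. Each reactant is overall neutral and bears two formal charges. N4 is a cationic nitrogen, double-bonded to the methylene carbon C8 and single-bonded to B2. B2 is an anionic boron that bears two fluorines and the allyl chain, attached through C1. That chain runs C1, C5, C7, with its double bond between C5 and C7. In both reactions, C7-C8 forms and C1-B2 breaks. C5-C1 rises to a double bond, C7-C5 drops to a single bond, and N4-C8 drops to a single bond. The varied group stands on N4, which is bonded directly to C8 and to B2, the atoms at the forming and the breaking bond, and which keeps its three neighbours. In each product, N4 is a neutral nitrogen bearing the varied group, a neutral boron B2 with its two fluorines, and a four-carbon chain C8, C7, C5, C1, which ends in a double bond between C5 and C1.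

One set of geometries, from the gas phase, serves both media; the barriers are given in electronic energy, all of them at B3LYP-D3(BJ)/def2-SVP; no lower barrier is named where the two lie within 1.0 kcal/mol; both members' barriers are counted from the reactant at its lowest located minimum. For the tert-butyl member the barrier in the gas phase is 8.3 kcal/mol, for the (methoxycarbonyl)methyl member it is 4.4 kcal/mol: the two lie 3.9 kcal/mol apart, and the (methoxycarbonyl)methyl member has the lower barrier. In a conductor-like polarizable continuum model of acetonitrile one finds a barrier of 10.2 kcal/mol for the tert-butyl member and of 5.6 kcal/mol for the (methoxycarbonyl)methyl member, a gap of 4.6 kcal/mol with the (methoxycarbonyl)methyl member as the lower. The tert-butyl member's barrier moves by +1.9 kcal/mol from the gas phase to the conductor-like model of acetonitrile, the (methoxycarbonyl)methyl member's by +1.2 kcal/mol; with its sign, as the (methoxycarbonyl)methyl member's barrier less the tert-butyl member's, the gap reads -3.9 kcal/mol and then -4.6 kcal/mol: a move of 0.7 kcal/mol. Taking the counted pairs of the class together, 182 pairs of 134 reactions, the median size of a barrier's move is 2.0 kcal/mol, that of a gap's move 0.5 kcal/mol; 1.0 kcal/mol or less is the move of eight gaps in ten; 117 of the pairs have a gap that is called in the gas phase: in the conductor-like model of acetonitrile the order is kept in 102 of these, turned round in none and too close to call in 15; this pair is among those counted. When a further pair of the class is taken up, the gap in the conductor-like model of acetonitrile is usually found within 1.0 kcal/mol of the gap in the gas phase; against a gap's 0.5 kcal/mol, a barrier's own median move is 2.0 kcal/mol: twice as much or more; these numbers leave aside how near the continuum model comes to the truth. Worked on this pair: a move of 0.7 kcal/mol, within the allowance of 1.0 kcal/mol; the order of the two holds, with the (methoxycarbonyl)methyl member the lower in the gas phase as in the conductor-like model of acetonitrile.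

How often such an estimate holds was counted on some computed cases of the class; for further cases it may hold less often.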